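In the step below, which hydrogen stands closer to its new oxygen at the saddle point, and how high does the barrier lie?

The step as drawn is `CC(C)(C)O[C@@](Oc1ccccc1)([N@H+:2]1CC[C@H](c2ccc(Cl)nc2)C1)[O-:5].[nH:6]1cccc[c:4]1=[O:10]>>C1C[N:2]([C@](OC(C)(C)C)([OH:5])Oc2ccccc2)C[C@H]1c1ccc(Cl)nc1.[OH:10][c:4]1cccc[n:6]1`. The drawing shows a proton relay via 2-pyridone that turns a zwitterionic tetrahedral adduct into the neutral form.

In the substrate, one carbon carries a tert-butoxy group, a phenoxy group, O5 with a negative formal charge, and the ring nitrogen N2, which bears H2 and a positive formal charge. The ring holding N2 carries a chloropyridine substituent. In the pyridone, H6 sits on N6, and O10 is doubly bonded to C4, the ring atom next to N6.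

Two bonds must form, O5-H6 and H2-O10, and two must break, N2-H2 and N6-H6. Each hydrogen changes partners: H6 goes from N6 to O5, and H2 goes from N2 to O10. In the products, N2 and O5 carry no formal charge. In the product formed from the pyridone, O10-C4 falls to a single bond.

At the transition state, which of the two nitrogen-hydrogen bonds is the stretched one? How do the bond orders divide each hydrogen between its nitrogen and its oxygen?

The two nitrogen-hydrogen bonds show N2-H2 of length 1.05 Å at the reactant end and N6-H6 measuring 1.05 Å at the path's start. N6-H6 at the saddle point, 1.36 Å, is longer than N2-H2, 1.12 Å. On the oxygen side, O5-H6 at the saddle, 1.14 Å, is shorter than H2-O10, 1.43 Å. The two new bonds come out with an O5-H6 separation of 1.00 Å at the product end and H2-O10 measuring 1.01 Å at the end of the path.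

The bond orders are Wiberg values, from GFN2-xTB. For H6, the saddle point has an N6-H6 bond order of 0.35 in the transition structure beside an O5-H6 bond order of 0.52. For H2, it has an N2-H2 bond order of 0.65 beside an H2-O10 bond order of 0.24. The carbon-oxygen bond of the pyridone shows an O10-C4 bond order of 1.36.

How high is the step, and where does it finish? Energies and structures were taken from OrbMol v2, which is a neural network potential. Barriers start from the minimum at the start of the path, in gas-phase electronic energy, unless noted; in that minimum the molecules form one complex. The step has a 5.1 kcal/mol barrier. Its balance is a -0.1 kcal/mol reaction energy between the minima at either end, the products staying together as one complex. The path began from one initial conformer. The potential approximates ωB97M-V in def2-TZVPD. The energy of the saddle point was lowered by three tenths of a kcal/mol, to match DFT on similar steps.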